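Two ketenes meet here, and they differ in what they carry. In `CC=[C:8]=[O:3]` the carbon next to C8 bears a methyl group and a hydrogen atom, while C8 itself carries its double bond to that carbon and its double bond to O3. In `C[C:2](F)=[C:6]=O` the reacting carbon C2 bears a methyl group and a fluorine atom and stands in a double bond to C6, and C6 carries the unlabelled oxygen atom. The reaction as drawn is `CC=[C:8]=[O:3].C[C:2](F)=[C:6]=O>>C/C=[C:8]1/[O:3][C:6](=O)[C@:2]1(C)F`. As drawn, from left to right, this step is a [2+2] cycloaddition of two ketenes to a 4-alkylidene beta-lactone (the diketene type).

Two bonds form, and each links the two molecules. C2-C8 forms between the methyl- and fluorine-bearing carbon of the fluorinated ketene and the central carbon of methylketene. C6-O3 forms between the central carbon of the fluorinated ketene and the oxygen atom of methylketene. C2-C6 drops to a single bond, and C8-O3 drops to a single bond. Each molecule thus enters through one of its two cumulated double bonds: methylketene through C8-O3, the fluorinated ketene through C2-C6. The remaining double bond of each molecule stands in the product as a double bond.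

New in the product is a four-membered ring of C2, C6, O3 and C8. C2 now bears its methyl group, its fluorine atom, C6 and C8, and it is drawn as a stereocentre of one configuration. C6 bears the exocyclic carbonyl oxygen, O3 and C2. O3 now links C6 and C8, and C8 bears an exocyclic ethylidene double bond, drawn with one defined arrangement.

In this class two molecules meet at the saddle point; level, geometries and harmonic frequencies: B3LYP-D3(BJ)/def2-SVP, gas phase; both barriers count from the separated molecules. The energy that vibrations keep at absolute zero, the zero-point energy, differs between starting point and saddle point: that difference is added. The barrier goes from 14.4 kcal/mol in electronic energy to 15.5 kcal/mol with zero-point energy: by +1.1 kcal/mol. In the 272 reactions counted for this class the median correction is +1.3 kcal/mol, four in five from +0.8 kcal/mol to +1.9 kcal/mol. A margin of 0.6 kcal/mol around the electronic barrier plus 1.3 kcal/mol took in at least four in five of these reactions: keep it for a further reaction. Here: 14.4 kcal/mol plus 1.3 kcal/mol makes 15.7 kcal/mol, against 15.5 kcal/mol computed: 0.2 kcal/mol apart, inside the margin.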